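Look at this step with me, class: `[CH:4]([CH2:6][O:2]/[C:3](c1n[nH]c2ccc(-c3c(cccc3)Cl)cc12)=[CH:5]/C)=[CH2:8]>>Clc1c(cccc1)-c1cc2c([nH]nc2[C:3](=[O:2])[C@@H:5](C)[CH2:8][CH:4]=[CH2:6])cc1`. You have only the drawings, and so did the forecaster, so what comes to mind first? The forecaster thought that the whole change would come in one concerted act. Read left to right, the step is the Claisen rearrangement of an allyl enol ether.

How far should each bond stretch at the transition state? The forecaster reasoned that the breaking of C6-O2 would have gone further there than the making of C8-C5. It pictured an allyl fragment paired with an enolate-like fragment. The forecaster argued that the indazolyl group on C3 would conjugate with the enol ether. It expected this electron-poor ring to help the oxygen side take up negative charge. That should stretch C6-O2 slightly beyond its length in the parent system.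

And the barrier? The same ring should bring it down somewhat from that of the unsubstituted parent. The forecaster judged the net effect of the methyl group on C5 to be small. It thought the remote chlorophenyl group would have no real effect.

Now to the calculation. The origin of both energies and geometries is OrbMol v2, a neural network potential. For everything below, gas-phase electronic energy is meant, measured from the minimum at the start of the path, unless said otherwise.

How high does the barrier lie, then? This step has a 26.6 kcal/mol barrier. The blind forecast of 27.0 kcal/mol for the barrier turned out 0.4 kcal/mol too high. Between reactant and product, the step comes with a -22.5 kcal/mol reaction energy from one end of the path to the other. The path started from a single initial conformer.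

What about the bonds? In the drawings, C3-C5 drops to a single bond and O2-C3 becomes a double bond. On the other side of the molecule, C8-C4 becomes a single bond and C4-C6 becomes double. GFN2-xTB gave the Wiberg bond orders. The saddle point has a bond order of 1.42 for C3-C5 at the saddle point and a bond order of 1.31 for O2-C3. Among the allyl carbons, the same picture shows a bond order of 1.55 for C8-C4 and a bond order of 1.33 for C4-C6. For the two bonds that form and break, you find a bond order of 0.34 for C8-C5 and a bond order of 0.51 for C6-O2.

Finally, the lengths. Take the new bond in the product, with C8-C5 of length 1.54 Å at the path's end. The saddle point has a C8-C5 distance of 2.18 Å in the transition state. The forecast of 2.36 Å for C8-C5 was 0.18 Å too long. Now turn to the reactant, which has a C6-O2 length of 1.43 Å at the reactant end. The computed saddle point shows a C6-O2 distance of 1.84 Å at the saddle. The guess of 2.03 Å for C6-O2 ended up 0.19 Å too long. The potential mimics ωB97M-V with def2-TZVPD. The energy of the saddle point was lowered by three tenths of a kcal/mol, a shift fitted to DFT on related steps.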